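How far along its path does the saddle point of this step lie, and where does that place stand among the steps of its class? At the reactant end of the path, before any bond has started to change, there is a single molecule, `COC(=O)[C@:2]12C[C@H](SC)[C@H:3]([CH:4]=[CH:6]1)[O:9][C:7]2=O`, and the step as drawn is `COC(=O)[C@:2]12C[C@H](SC)[C@H:3]([CH:4]=[CH:6]1)[O:9][C:7]2=O>>COC(=O)[C:2]1=[CH:6][CH:4]=[CH:3][C@@H](SC)C1.O=[C:7]=[O:9]`. As drawn, from left to right, this step is a retro-Diels-Alder loss of carbon dioxide from the bicyclic adduct of a 2-pyrone and an alkene.

The reactant has two bridgehead carbons, C2 and C3, joined by three bridges of two atoms each, and any two bridges make up a six-membered ring. One bridge is the carbon-carbon double bond between C6 and C4, with C6 bonded to C2 and C4 bonded to C3; each of these two alkene carbons carries one hydrogen. The second bridge is a lactone: the carbonyl carbon C7 is bonded to C2, and the ring oxygen O9 links C7 to C3. The third bridge holds two unlabelled carbons, a methylene group bonded to C2 and a carbon bonded to C3 that carries one hydrogen and a methylsulfanyl group.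

The reacting atoms differ in what they bear. C2 has no hydrogen and carries a methyl ester group, so two carbonyl carbons stand on it, that of the ester and C7. C3 carries one hydrogen, and the methylsulfanyl group stands on its neighbour in the third bridge, one atom away from C3.

Two bonds break: C2-C7 and C3-O9. They are the two bonds that tie the lactone bridge to the bridgeheads, so C7 and O9 leave as one fragment. In that fragment, O9-C7 rises to a double bond, and C7 ends up with double bonds to two oxygens, as `O=C=O`. In the remaining ring, C2-C6 rises to a double bond, C4-C3 rises to a double bond, and C6-C4 drops to a single bond. The ester group stays on C2, which is now an alkene carbon. The product `COC(=O)[C:2]1=[CH:6][CH:4]=[CH:3][C@@H](SC)C1` is a cyclohexadiene whose six ring atoms are C2, C6, C4, C3, the carbon with the methylsulfanyl group, and the methylene carbon.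

Counted from the minimum at the reactant end of the path, the energies are electronic, at B3LYP-D3(BJ)/def2-SVP in the gas phase; how far a bond has come is measured by the share made of its change in Wiberg bond order from end to end of the path. 25.8 kcal/mol is the barrier, -17.4 kcal/mol the reaction energy. At the saddle point C2-C7 measures 1.81 Å (bond order 0.57) and C3-O9 measures 2.14 Å (bond order 0.28). 53%: so far, on the mean, the two breaking bonds have come at the saddle point; over 246 steps of the class, computed alike, the median is 54%, and the middle eight tenths run from 53% to 55%: this step lies at the lower edge of that span, within a point of its end. Halved at the median of their reaction energies, -9.5 kcal/mol, these steps show a median of 54% at the saddle points of the more downhill half and of 54% in the other half: within a point of each other: in this class the two halves do not part; this step is of the more downhill half. Beside two other classes computed alike, from the most downhill on, each with its median reaction energy and the median of how far the bonds have come at its saddle points: a 1,3-dipolar cycloaddition of a nitrile imine to an alkene, 292 steps: -56.1 kcal/mol, 23%; this step's class, 246 steps: -9.5 kcal/mol, 54%; a 1,3-shift of a silyl group from carbon to oxygen, 171 steps: -7.8 kcal/mol, 54%. Of every 100 steps of this step's class 0 have the bond in C2-C7's place further along at the saddle point, 100 the one in C3-O9's place, and in 0 the two are level or no call can be made; in this step C3-O9 is the further along. Eight of ten or more of the steps of this step's class keep within one point of its median; allow for as much on a next step of the class. With the geometries unchanged, a better level, ωB97M-V/def2-TZVP, gives this step a barrier of 33.1 kcal/mol and a reaction energy of -11.7 kcal/mol. At ωB97M-V/def2-TZVP the median reaction energy for this step's class would be about -6 kcal/mol in place of -9.5 kcal/mol. At ωB97M-V/def2-TZVP the median reaction energy for the 1,3-shift of a silyl group from carbon to oxygen would be about -10 kcal/mol in place of -7.8 kcal/mol.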